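Two bonds have to be made in `C/[N+:3]([CH2-:8])=[CH:9]/[C:1](C)=O.CO/[CH:6]=[CH:4]/C>>CO[C@@H:6]1[CH2:8][N:3](C)[C@@H:9]([C:1](C)=O)[C@H:4]1C`: C9-C4 forms and C8-C6 forms. As drawn, from left to right, this step is a 1,3-dipolar cycloaddition of an azomethine ylide to an alkene. Read from the drawing, C4-C6 and N3-C9 each drop to a single bond. The carbon bearing the methoxy group, C6, takes up the methylene end C8, and the carbon bearing the methyl group, C4, takes up C9, which carries the ketone carbonyl group. The nitrogen N3 keeps its methyl group, and the product holds a ring of one nitrogen and four carbons. The saddle point treated here has the exo shape, with the methyl group on the alkene as reference group, and the s-cis arrangement of that carbonyl group.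

What does the barrier of this saddle point amount to? From which starting point is it counted, and how far does the figure move between levels of theory on one fixed set of geometries? To fix the terms, unless the sentence names something else, read every energy as electronic energy at ωB97M-V/def2-TZVP on geometries from B3LYP-D3(BJ)/def2-SVP in the gas phase and every barrier as measured from the separated molecules. For this saddle point the calculation gives a barrier that comes to 10.2 kcal/mol in electronic energy above the separated molecules at ωB97M-V/def2-TZVP//B3LYP-D3(BJ)/def2-SVP in the gas phase.

The separated molecules are one possible zero. The two partners also form a complex at the reactant end of the path, a minimum of its own. From there the same saddle point carries a barrier that comes to 15.0 kcal/mol in electronic energy above the complex of the two partners at ωB97M-V/def2-TZVP//B3LYP-D3(BJ)/def2-SVP in the gas phase. How far apart do the two zeros lie at the level of the geometry optimisation? Counted from the complex of the two partners the barrier in electronic energy at B3LYP-D3(BJ)/def2-SVP in the gas phase is 6.7 kcal/mol higher than counted from the separated molecules. One caution: in a basis of this size each partner borrows the other's basis functions once the two are close, which lowers the complex and the transition state by a few kcal/mol against the separated molecules (basis-set superposition).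

Now hold the structures fixed and change the level alone. What does each level return for the count from the separated molecules? With the saddle point and the minima on both sides kept as optimised at B3LYP-D3(BJ)/def2-SVP, the barrier in electronic energy above the separated molecules in the gas phase comes to 5.0 kcal/mol at B3LYP-D3(BJ)/def2-SVP, 6.2 kcal/mol at M06-2X/6-31G(d), 4.0 kcal/mol at PBE0-D3(BJ)/def2-SVP, 7.7 kcal/mol at PBE0-D3(BJ)/def2-TZVP and 10.2 kcal/mol at ωB97M-V/def2-TZVP. Each of these values can be read against the one at the level of the geometries. Taking the levels in turn, set against B3LYP-D3(BJ)/def2-SVP, M06-2X/6-31G(d)//B3LYP-D3(BJ)/def2-SVP raises the barrier, counted from the separated molecules, by 1.2 kcal/mol; both barriers are in electronic energy in the gas phase. In the next comparison, set against B3LYP-D3(BJ)/def2-SVP, PBE0-D3(BJ)/def2-SVP//B3LYP-D3(BJ)/def2-SVP moves the barrier, counted from the separated molecules, by 1.0 kcal/mol: the two values count as about the same; both barriers are in electronic energy in the gas phase. In the third, set against B3LYP-D3(BJ)/def2-SVP, PBE0-D3(BJ)/def2-TZVP//B3LYP-D3(BJ)/def2-SVP raises the barrier, counted from the separated molecules, by 2.7 kcal/mol; both barriers are in electronic energy in the gas phase.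

The remaining question is where the step leads, namely to the ring with C9-C4 and C8-C6 in place. The path shows a reaction energy of -36.5 kcal/mol in electronic energy between the minima at the two ends of the path at B3LYP-D3(BJ)/def2-SVP in the gas phase. The step has a reaction energy of -45.6 kcal/mol in electronic energy between the minima at the two ends of the path at ωB97M-V/def2-TZVP//B3LYP-D3(BJ)/def2-SVP in the gas phase.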